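`C[Se@:4]([C@@H:8](C#N)[CH3:2])=[O:3]`

The ring of reacting atoms has five members, H2, O3, Se4, C8 and C2, and the reaction as drawn is `C[Se@:4]([C@@H:8](C#N)[CH3:2])=[O:3]>>N#C[CH:8]=[CH2:2].C[Se:4][OH:3]`. As drawn, from left to right, this step is a selenoxide syn elimination. On the left stands one molecule, `[CH3:2][C@H:8](C#N)[Se@@:4](C)=[O:3]`, a selenoxide with a double bond drawn between Se4 and O3 and a single bond between Se4 and C8. C8 bears the cyano group, and its neighbour C2 is a methyl carbon, with H2 as one of its three hydrogens. On the right stand two molecules: acrylonitrile, `[CH2:2]=[CH:8]C#N`, and methaneselenenic acid, `C[Se:4][OH:3]`. One bond is new on the product side: H2-O3, which makes O3 a hydroxyl oxygen on selenium. Two bonds are gone: H2-C2 and C8-Se4. The C2-C8 bond rises to a double bond, with C2 as the methylene end of the alkene. The Se4-O3 bond drops to a single bond. Se4 and C8 are both stereocentres as drawn, and neither product has a stereocentre. Throughout this class one molecule becomes two; the two reaction energies told here are taken between the separate, relaxed molecules of the two sides, as the product side's energy less the reactant side's; the geometries, the harmonic frequencies and the energies all come from one level, B3LYP-D3(BJ)/def2-SVP in the gas phase; each species counts as an ideal gas at 1 atm, 298.15 K. This step's reaction energy is 2.5 kcal/mol in electronic energy and -11.4 kcal/mol in free energy: a correction of -13.9 kcal/mol. By itself the entropy term is -12.4 kcal/mol: each of the two products has translation and rotation of its own, where the one reactant had a single share; the remaining -1.5 kcal/mol of the correction comes from zero-point energy and thermal enthalpy. Class aside, over 8,144 computed steps in which one molecule becomes two, none larger than 24 non-hydrogen atoms, the correction has a median of -15.1 kcal/mol, and four in five lie between -17.1 kcal/mol and -13.3 kcal/mol; so a step of no known class is estimated by its electronic reaction energy less 15.1 kcal/mol, with 2.0 kcal/mol as the margin. That margin comes from the steps counted, most of which lose a small molecule, and does not hold for every class: many steps that split a molecule take off about 18 kcal/mol. -15.1 kcal/mol is the median correction of 106 counted steps of this one class; four in five of them lie from -16.4 kcal/mol to -14.1 kcal/mol; this step lies over that range. The finer rule puts the reaction energy in free energy of a further step of the class at its electronic reaction energy less 15.1 kcal/mol, margin 1.3 kcal/mol, as far as that range reaches from the median; neither margin says how accurate a reaction energy is at this level: each measures the spread of the correction. Worked on this step, the rule by the count of molecules gives -12.6 kcal/mol; computed: -11.4 kcal/mol; 1.2 kcal/mol apart, inside the count's margin of 2.0 kcal/mol. The class's rule yields 2.5 kcal/mol less 15.1 kcal/mol, that is -12.6 kcal/mol, and leaves 1.2 kcal/mol to the computed -11.4 kcal/mol: inside the class's margin of 1.3 kcal/mol; on this step neither rule is the closer; a step beyond the end of the class's range that lies nearer the median can still lie inside the class's margin, which is that range's longer side.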